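Take the drawn structures before anything else: `C1(C=Cc2c(cc3N[C@]4(C(C)(C)[CH:5]=[CH2:9])[C@](C[C@@]5(C(=O)N6[C@H](CCC6)C(=O)N5)O4)(O)c3c2)O1)(C)C.[O-:7][N+:8]#[C:4]C1CCCCC1>>CC([C@]12Nc3cc4c(C=CC(C)(O4)C)cc3[C@]2(O)C[C@]2(NC([C@@H]3N(C2=O)CCC3)=O)O1)([C@H:5]1[O:7][N:8]=[C:4]([CH2:9]1)C1CCCCC1)C`

What can you read off them? On the left, the substrate carries a vinyl group, C5 double-bonded to C9, on a carbon bearing two methyl groups. The cyclohexyl nitrile oxide has C4 triple-bonded to N8, with O7 on that nitrogen. On the right, C9-C4 forms, C5-O7 forms, C9-C5 falls to a single bond, and C4-N8 falls to a double bond.

As drawn, the step is a cycloaddition of a nitrile oxide to a terminal alkene.

What would you forecast from the structures? The forecaster saw the drawings, the bonds that change, the method and what was asked, and no number. The forecaster reasoned that the alkene had no conjugation, so neither frontier orbital interaction would get much help. It reasoned that the dipole would have to bend at carbon and the alkene would have to pyramidalise. The forecaster argued that the quaternary centre beside C5 would add some cost. The forecaster reasoned that the large substrate would hold the dipole close, and that part of that hold would be lost at the transition state. The forecaster concluded that the barrier would come out slightly above that of a small alkene.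

And the saddle point? The forecaster expected an early transition state with both forming bonds long, because the ring formation would be strongly exothermic. The forecaster reasoned that C9-C4 would be the tighter of the pair because it would form at the open terminus. The forecaster expected C5-O7 to stand further out, stretched by the hindrance at C5 and, probably mistakenly, by the shorter bonding reach of oxygen, which by itself would tend to shorten that distance.

Now turn to the calculation.

Both energies and geometries rest on OrbMol v2, a neural network potential. The potential approximates ωB97M-V/def2-TZVPD. A small network trained on similar steps at the potential's target DFT level corrected geometries and energies alike. Energies are gas-phase electronic energy, measured from the partners' complex.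

What is the barrier? The computation returns an activation barrier of 25.4 kcal/mol. The blind forecast of 16.0 kcal/mol for the barrier ended up 9.4 kcal/mol too low. The start is one located arrangement of the partners, in one conformer, which need not be the lowest.

And the step as a whole? Beside that barrier stands a reaction energy that comes to -38.9 kcal/mol from start to end of the path.

Next, look inside the saddle point. GFN2-xTB provided both the charges and the Wiberg bond orders. Which way has charge moved between the partners? The substrate has given up electron density at the saddle point, and the cyclohexyl nitrile oxide has taken up electron density at the transition state.

What do the new bonds look like in that structure? You find a bond order of 0.27 for C9-C4 at the transition state and a bond order of 0.17 for C5-O7. For the bonds inside each partner, the same structure has a bond order of 1.69 for C9-C5, a bond order of 2.12 for C4-N8 and a bond order of 1.31 for N8-O7.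

Now the distances. The closed ring has C9-C4 measuring 1.50 Å at the path's end and a C5-O7 distance of 1.45 Å at the path's product end. The saddle point has C9-C4 at 2.15 Å. The forecast of 2.20 Å for C9-C4 ended up 0.05 Å too long. The optimised structure also has C5-O7 of length 2.37 Å in the transition structure. The guess of 2.40 Å for C5-O7 turned out 0.03 Å too long. The drawing leaves out a hydrogen bond from a hydroxyl hydrogen to O7, present at all three points.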